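`C1C[N+:1]([O-:8])=[CH:5]C1.FC(F)[C:9]#[CH:7]>>FC(F)[C:9]1=[CH:7][C@@H:5]2CCC[N:1]2[O:8]1`

`C1C[N+:1]([O-:8])=[CH:5]C1.COC(=O)C[C:9]#[CH:7]>>COC(=O)C[C:9]1=[CH:7][C@@H:5]2CCC[N:1]2[O:8]1`

As drawn, from left to right, either reaction is a 1,3-dipolar cycloaddition of a nitrone to an alkyne.

The single change between the two structures is the group on C9 of the alkyne. The difluoromethyl member has a difluoromethyl group there, a carbon with two fluorines and one hydrogen. The (methoxycarbonyl)methyl member has a methylene there, and that methylene carries a methyl ester. Everything else is shared. The nitrone is a five-membered ring of four carbons and N1. N1 is drawn with a positive charge, carries O8 with a negative charge, and is double-bonded to C5, which has one hydrogen. The alkyne is terminal: C7 has a hydrogen, C9 has the group. Two bonds form, C5-C7 and O8-C9. No bond breaks as drawn; C5-N1 drops to a single bond, and C7-C9 drops to a double bond. The changed group sits directly on C9, an atom that takes on a new bond. Each product is a bicycle of two five-membered rings sharing C5-N1: the original ring, and a new ring of O8, N1, C5, C7 and C9. The group stays on C9, at one end of the remaining double bond. C5 is now a stereocentre, and the formal charges are gone.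

Every barrier below is computed at B3LYP-D3(BJ)/def2-SVP in the gas phase; one set of geometries, from B3LYP-D3(BJ)/def2-SVP, serves both kinds of energy, and the harmonic frequencies come from there too; both members' barriers are counted from the separated molecules; a gap is called only where it is larger than 1.0 kcal/mol; for the free energies every molecule counts as an ideal gas at 1 atm and 298.15 K; two freely moving molecules have become one body at the saddle point, which trades translation and rotation for vibration, and the free energy counts this trade where the electronic energy does not.

In electronic energy the calculation gives 3.6 kcal/mol for the difluoromethyl member and 4.1 kcal/mol for the (methoxycarbonyl)methyl member: 0.5 kcal/mol apart, and so too close to call.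

In free energy, the difluoromethyl member has a barrier of 17.0 kcal/mol and the (methoxycarbonyl)methyl member one of 18.4 kcal/mol; between the two lies a gap of 1.4 kcal/mol, the difluoromethyl member being the lower.

From electronic energy to free energy the difluoromethyl member's barrier moves by +13.4 kcal/mol and the (methoxycarbonyl)methyl member's by +14.3 kcal/mol; the gap, the (methoxycarbonyl)methyl member's barrier less the difluoromethyl member's, goes from +0.5 kcal/mol to +1.4 kcal/mol: a move of 0.9 kcal/mol.

Taking the counted pairs of the class together, 264 pairs of 272 reactions, 13.4 kcal/mol is the median size of a barrier's move and 0.5 kcal/mol that of a gap's; eight of ten gaps move by 0.9 kcal/mol or less; of the 181 pairs whose gap is called in electronic energy, the order in free energy is the same in 162, the reverse in none and too close to call in 19; this pair is one of those counted.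

For a further pair of this class, what the gap is in electronic energy serves as the estimate in free energy, and eight of ten stay within 0.9 kcal/mol of that; against a gap's 0.5 kcal/mol, a barrier's own median move is 13.4 kcal/mol: twice as much or more; none of these numbers says how accurate the harmonic treatment is.

This pair's gap moves by 0.9 kcal/mol, within the allowance of 0.9 kcal/mol; the order of the two is too close to call in electronic energy and called in free energy, with the difluoromethyl member the lower.

How often such an estimate holds was counted on some computed cases of the class; for further cases it may hold less often.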